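The bonds to make in `[CH:4]#[N+:5][S-:6].C[C:3](C)=[N:2]CC#N>>C[C:3]1(C)[CH:4]=[N:5][S:6][N:2]1CC#N` are C4-C3 and S6-N2. I read that scheme the way I read any proposed ring closure, by following the atoms. The carbon C4 of the small three-atom partner `[CH:4]#[N+:5][S-:6]` ties onto C3 of `C[C:3](C)=[N:2]CC#N`, the imine carbon with the two methyl groups. The sulfur S6 at the other end of that partner ties onto N2, the imine nitrogen with the cyanomethyl group. Nothing is drawn as breaking outright. C3-N2 drops to a single bond, and C4-N5 is drawn triple on the left and double on the right. The five atoms close into a five-membered ring in `C[C:3]1(C)[CH:4]=[N:5][S:6][N:2]1CC#N`, with sulfur between two nitrogens. C4 keeps its hydrogen, C3 ends up with four neighbours and no hydrogen, and the cyano group is drawn alike on both sides. The formal charges on N5 and S6 are gone in the ring.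

As drawn, from left to right, this step is a 1,3-dipolar cycloaddition of a nitrile sulfide to an imine. This way round is computed here as a rival to the other one; whether partners of these two kinds take it in an experiment is not said here.

Anyone planning around this step has plain questions. How high is the barrier to bringing these two molecules together? How far does that figure differ when the same structures go to another level? And where does the ring stand against the starting molecules? The saddle point and the minima on both sides come from an optimisation at B3LYP-D3(BJ)/def2-SVP, and every other level here is a single point on those structures. As for the energies, the level is B3LYP-D3(BJ)/def2-SVP in the gas phase and the energies are given in electronic energy, unless something else is named; a barrier is counted from the separated molecules.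

Begin with the shifts, and with the dispersion term: at B3LYP-D3(BJ)/def2-SVP, in electronic energy, the D3(BJ) dispersion term lowers the barrier, counted from the separated molecules, by 9.3 kcal/mol. Now take a different level: set against B3LYP-D3(BJ)/def2-SVP, M06-2X/6-311+G(d,p)//B3LYP-D3(BJ)/def2-SVP raises the barrier, counted from the separated molecules, by 5.9 kcal/mol, both in electronic energy in the gas phase. The remaining level comes next: set against B3LYP-D3(BJ)/def2-SVP, ωB97X-D/def2-TZVP//B3LYP-D3(BJ)/def2-SVP raises the barrier, counted from the separated molecules, by 8.6 kcal/mol, both in electronic energy in the gas phase.

With the shifts in hand, the barriers themselves can be read in the same sequence of levels, starting from the home level: keeping the structures of the saddle point and of the minima on both sides as B3LYP-D3(BJ)/def2-SVP gave them, the barrier in electronic energy above the separated molecules in the gas phase is 11.4 kcal/mol at B3LYP-D3(BJ)/def2-SVP, 20.7 kcal/mol at B3LYP/def2-SVP, 17.3 kcal/mol at M06-2X/6-311+G(d,p) and 20.0 kcal/mol at ωB97X-D/def2-TZVP.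

Now the other end of the path, the finished ring set against the two starting molecules. For this step the calculation has a -28.2 kcal/mol reaction energy in electronic energy between the separate, relaxed molecules of the two sides at B3LYP-D3(BJ)/def2-SVP in the gas phase. Leaving out the dispersion term brings a -18.9 kcal/mol reaction energy in electronic energy between the separate, relaxed molecules of the two sides at B3LYP/def2-SVP//B3LYP-D3(BJ)/def2-SVP in the gas phase. The third figure for the ring is a -31.0 kcal/mol reaction energy in electronic energy between the separate, relaxed molecules of the two sides at M06-2X/6-311+G(d,p)//B3LYP-D3(BJ)/def2-SVP in the gas phase. The fourth is a -31.5 kcal/mol reaction energy in electronic energy between the separate, relaxed molecules of the two sides at ωB97X-D/def2-TZVP//B3LYP-D3(BJ)/def2-SVP in the gas phase.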